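Put yourself in the forecaster's seat and look at `COc1[cH:5][n:7]c[nH]1` beside `COc1[c-:5][nH:7][cH+][nH]1`. The forecaster thought at once of a hydrogen hopping between two ring atoms that are directly bonded to each other. That much you can read from the drawing yourself. H5 sits on the ring carbon C5, and N7 is the ring nitrogen next door. C5-H5 breaks, N7-H5 forms. The other ring nitrogen already carries a hydrogen, so the product has a hydrogen on both nitrogens, a formal negative charge on C5 and a formal positive charge on the carbon between the nitrogens. With labels the step is `COc1[nH]c[n:7][cH:5]1>>COc1[nH][cH+][nH:7][c-:5]1`. The three reacting atoms, C5, N7 and H5, close a ring of three at the transition state.

What did the forecaster make of this? The forecaster reasoned that the product, being charge-separated, should lie high above the neutral ring. From that it expected a transition state that would be late and high in energy. The forecaster pictured H5 bridging the two atoms in a tight three-centre arrangement, and it thought that the poor overlap there should cost energy by itself. The forecaster judged that the methoxy group on the neighbouring carbon would give no help, and it expected the developing negative charge on C5 to be disfavoured by that group if anything. For the geometry the forecaster expected the breaking bond to be stretched past its normal length. It guessed that the forming bond would be only moderately stretched beyond an ordinary bond from nitrogen to hydrogen.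

Now to the calculation, geometry before energy. You start from C5-H5 measuring 1.09 Å at the reactant end of the path. At the saddle point the calculation gives lengths of 1.17 Å for N7-H5 and 1.38 Å for C5-H5 at the transition state. The hydrogen ends with N7-H5 measuring 1.01 Å at the product end of the path.

How far have the bonds come at that point? A word on conventions: the charges are IAO charges and the bond orders are of Wiberg's kind, in the IAO basis, at B3LYP-D3(BJ)/def2-SVP. The calculation gives a C5-H5 bond order of 0.37 at the transition state and an N7-H5 bond order of 0.49. On average, the two forming and breaking bonds have made 58% of their change in bond order on average. As for the course of the path, along the path the bonds change in one stage.

Where does the charge sit? Take the carbon: the calculation gives -0.18 e on C5 at the reactant end of the path and then -0.40 e on C5 at the transition state. For the migrating hydrogen it gives 0.14 e on H5 at the reactant end of the path and 0.31 e on H5 at the transition state.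

How high is the climb? Note the convention for the energies: the level is M06-2X/def2-TZVP//B3LYP-D3(BJ)/def2-SVP in the gas phase and the energies are given in electronic energy, unless something else is named; a barrier is counted from the minimum at the reactant end of the path. The calculation gives an 84.3 kcal/mol barrier in electronic energy above the minimum at the reactant end of the path at M06-2X/def2-TZVP//B3LYP-D3(BJ)/def2-SVP in the gas phase. For the product side it gives a reaction energy of 42.4 kcal/mol in electronic energy between the minima at the two ends of the path at M06-2X/def2-TZVP//B3LYP-D3(BJ)/def2-SVP in the gas phase.

Now go through the guesses with me, item by item. On the breaking bond: the blind forecast of 1.38 Å for C5-H5 at the transition state came out exactly right, which counts as a hit. On the forming bond: the forecast of 1.32 Å for N7-H5 came out 0.15 Å too long, which counts as a hit. On the place of the saddle point along the path: the blind forecast that the transition state would be late does not hold: the transition state is central. On the energy: the blind forecast of 78.0 kcal/mol for the barrier in electronic energy above the minimum at the reactant end of the path at M06-2X/def2-TZVP//B3LYP-D3(BJ)/def2-SVP in the gas phase came out 6.3 kcal/mol too low.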